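In `C[C:8]1(C)[C:9](=O)[CH:5]=[C:7]1Cl>>C[C:8](C)=[C:7](Cl)[CH:5]=[C:9]=O` one bond has to break, C9-C8, and none has to form. Three further bonds change order in the same step: C9-C5, C7-C8 and C5-C7. The reactant `C[C:8]1(C)[C:9](=O)[CH:5]=[C:7]1Cl` is a cyclobutenone, a four-membered ring of carbon atoms with one ketone group and one ring double bond. Going round the ring, C9 carries the oxygen, C5 carries a hydrogen, C7 carries the chlorine and C8 carries two methyl groups. C5 and C7 share the ring double bond. C8 is the one ring atom with four single bonds, and its neighbours in the ring are C9 and C7. The bond to be cut, C9-C8, therefore joins the carbonyl carbon to this quaternary centre. With C9-C8 broken, the ring is open and the carbon chain runs C8, C7, C5, C9 and ends at the oxygen. Valences settle the rest. C8 then has three neighbours, C7 and the two methyl carbons, so C7-C8 rises to a double bond. C9 has two neighbours, C5 and the oxygen, and it keeps its double bond to the oxygen, so C9-C5 rises to a double bond. C5-C7 drops to a single bond, which leaves each of these two carbons with four bonds. The chlorine stays on C7, the hydrogen on C5 and the methyl groups on C8, so the step is an isomerisation. The product `C[C:8](C)=[C:7](Cl)[CH:5]=[C:9]=O` is a vinylketene with no ring, and its single bond C5-C7 links the alkene at C7-C8 to the ketene at C9-C5. What the structures leave open is the height of the saddle point of this ring opening.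

Energies are electronic, at B3LYP-D3(BJ)/def2-SVP; the barrier is counted from the minimum at the reactant end of the path; each number in a solvent rests on single points at the gas-phase geometries and is set against the gas phase; 0.5 kcal/mol or less counts as about the same. The calculation gives this ring opening a barrier of 25.5 kcal/mol in the gas phase. In acetonitrile the conductor-like model raises the barrier by 1.6 kcal/mol and SMD raises it by 1.7 kcal/mol. In toluene the conductor-like model raises the barrier by 0.9 kcal/mol and SMD raises it by 1.1 kcal/mol. Acetonitrile leaves the barrier 0.7 kcal/mol above where toluene leaves it, both in the conductor-like model. The charges are IAO charges. The labelled atoms are the ring carbons of the reactant as drawn, C5, C7, C8 and C9: at them C9-C8 breaks, C9-C5 and C7-C8 rise to double bonds, and C5-C7 drops to a single bond. At the transition state the labelled atoms bear 0.16 e more charge, signs aside, than at the reactant end of the path. In every 100 steps computed alike whose labelled atoms bear over 0.10 e more charge, signs aside, at the transition state, acetonitrile in the conductor-like model lowers the barrier in 64, raises it in 16 and leaves it about the same in 20: this step belongs to the 16 with the higher barrier; in SMD acetonitrile raises this step's barrier.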